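Student: When these two molecules join into a ring, what happens to the bonds along the way, and how high is the climb?

Let us begin at the reactant end, with both molecules still as drawn. One partner is `C[N-:4][N+:5]#[C:3]C(F)(F)F`. In it a methyl group sits on N4, which carries the formal negative charge; N4 is bonded to N5, which carries the formal positive charge; and N5 is drawn with a triple bond to C3, the carbon that bears the trifluoromethyl group. The other partner is `CNC(=O)[CH:6]=[CH2:8]`, an alkene whose carbon C6 carries the methylamide group and whose other carbon, C8, is a plain methylene end. The product is `CNC(=O)[C@@H:6]1[C:3](C(F)(F)F)=[N:5][N:4](C)[CH2:8]1`, a ring of five atoms.

Comparing the drawings tells us what has to happen. C3-C6 forms and N4-C8 forms; those are the two new bonds that close the ring. Inside the first partner, C3-N5 drops to a double bond. Inside the alkene, C6-C8 drops to a single bond. At the transition state the reacting atoms C3, N5, N4, C8 and C6 form a ring of five atoms, and the amide carbonyl group there is s-cis to the reacting C6-C8 double bond.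

That leaves three questions which the drawings alone leave open. Where on the path does the transition state lie? How high is it? And do the two new bonds close one after the other, or as a pair?

Two conventions are needed to walk the path. On the energies, what follows is electronic energy at B3LYP-D3(BJ)/def2-SVP in the gas phase wherever nothing else is named, with each barrier counted from the complex of the two partners. On the bonds, the bond orders are of Wiberg's kind, in the IAO basis.

Now look at the two gaps that must close, the one between C3 and C6 and the one between N4 and C8, at the very start of the stretch. In the calculation, at 1% of the stretch of the path in which the bonds change the electronic energy at B3LYP-D3(BJ)/def2-SVP in the gas phase is 2.8 kcal/mol above the complex of the two partners, with C3-C6 at 2.73 Å (bond order 0.06), N4-C8 at 2.69 Å (0.07).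

Keep your eye on the same two gaps and move along to the top of the energy profile. There, at 34% of that stretch the energy is 5.5 kcal/mol, with C3-C6 at 2.40 Å (bond order 0.21), N4-C8 at 2.36 Å (0.22). This point is the saddle itself: the transition state lies at 34% of the stretch of the path in which the bonds change. Set the two lengths and the two bond orders at each point side by side and see for yourself what has changed between them.

For the height, the geometry's own level yields a barrier of 5.5 kcal/mol in electronic energy above the complex of the two partners at B3LYP-D3(BJ)/def2-SVP in the gas phase. A second energy evaluation on the same geometries returns a barrier of 8.8 kcal/mol in electronic energy above the complex of the two partners at ωB97M-V/def2-TZVP//B3LYP-D3(BJ)/def2-SVP in the gas phase.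

What remains is your question about the sequence of the two ring-closing bonds, and the computed path settles it: along the path C3-C6 and N4-C8 change together.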